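I start with what is drawn. The reactant `[CH:8]([OH:1])([OH:4])[OH:9]` has one carbon, C8. It carries three hydroxyl groups, through O1, O4 and O9, and one hydrogen, H8. There is nothing else in the molecule.

The products are `[H]/[O+:1]=[C-:8]\[OH:9]` and water, `[OH2:4]`. I go through the atoms. The water is made of O4, the hydrogen it already held, and H8. So C8-O4 breaks. C8-H8 breaks too. O4-H8 forms. Both leaving atoms come off the same carbon and join each other. What stays is C8 with O1 and O9 only, each still bearing its hydrogen. In the drawing C8 has a negative formal charge and O1 a positive one, and C8-O1 rises to a double bond.

At the saddle point the reacting atoms C8, H8 and O4 form a ring of three atoms.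

Now the questions. How high is the barrier for this loss of water? And how does the value move when the same saddle point and minima are evaluated at other levels?

I fix the convention: what follows is electronic energy at B3LYP-D3(BJ)/def2-SVP in the gas phase wherever nothing else is named, with each barrier counted from the minimum at the reactant end of the path.

For the climb at the geometry's own level the calculation gives a 69.6 kcal/mol barrier in electronic energy above the minimum at the reactant end of the path at B3LYP-D3(BJ)/def2-SVP in the gas phase. For the energy change across the step it gives a reaction energy of 47.2 kcal/mol in electronic energy between the minima at the two ends of the path at B3LYP-D3(BJ)/def2-SVP in the gas phase.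

Next level, by name the one that stands closest. The calculation gives a 69.7 kcal/mol barrier in electronic energy above the minimum at the reactant end of the path at B3LYP/def2-SVP//B3LYP-D3(BJ)/def2-SVP in the gas phase. As for the shift, in electronic energy in the gas phase, the change from B3LYP-D3(BJ)/def2-SVP to B3LYP/def2-SVP//B3LYP-D3(BJ)/def2-SVP moves the barrier, counted from the minimum at the reactant end of the path, by 0.1 kcal/mol, which counts as about the same. The step itself comes out with a reaction energy of 46.8 kcal/mol in electronic energy between the minima at the two ends of the path at B3LYP/def2-SVP//B3LYP-D3(BJ)/def2-SVP in the gas phase.

Then the third level. Here the calculation gives a 73.1 kcal/mol barrier in electronic energy above the minimum at the reactant end of the path at ωB97M-V/def2-TZVP//B3LYP-D3(BJ)/def2-SVP in the gas phase. Beside it stands a reaction energy of 45.3 kcal/mol in electronic energy between the minima at the two ends of the path at ωB97M-V/def2-TZVP//B3LYP-D3(BJ)/def2-SVP in the gas phase. What is the shift against the geometry's own level? The calculation says that in electronic energy in the gas phase, the change from B3LYP-D3(BJ)/def2-SVP to ωB97M-V/def2-TZVP//B3LYP-D3(BJ)/def2-SVP raises the barrier, counted from the minimum at the reactant end of the path, by 3.5 kcal/mol.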